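State, for the step `CCC[CH2:7][OH:6].CC(C)[N:8]=[CH2:3]>>CCC[CH:7]=[O:6].CC(C)[NH:8][CH3:3]`, which bonds change, where the transition state lies and how high the barrier is.

C7 carries a propyl chain, the hydrogen H7 and the hydroxyl oxygen O6, which holds H6. C3 is a methylene end joined by a double bond to N8, and N8 bears an isopropyl group. The step drawn here, read from left to right, is an uncatalysed transfer of two hydrogens from an alcohol to an imine. H7 must leave C7 for C3, and H6 must leave O6 for N8. So H7-C7 and O6-H6 break, H7-C3 and H6-N8 form, C7-O6 gains double-bond character and C3-N8 drops to a single bond.

The forecaster reasoned that neither partner was activated. It expected carbonyl character at the oxygen to cost energy during the loss of its proton, with no metal or acid to assist. The forecaster inferred a figure for the barrier from this. The forecaster reasoned that the carbon-hydrogen bond at C7 would have to stretch before the new bond at C3 gained strength. It expected H7-C7 to change before H7-C3. It expected the transition state to lie roughly midway between the two ends. The forecaster pictured both transfers in a single cyclic arrangement, and it expected one transition state and a single stage.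

By bond order is meant the Wiberg bond order in the IAO basis. The level is B3LYP-D3(BJ)/def2-SVP in the gas phase, the energies are given in electronic energy and a barrier is counted from the complex of the two partners, unless something else is named. Look at H7 and H6 on the climb: the point at 26% of the stretch of the path in which the bonds change has an electronic energy at B3LYP-D3(BJ)/def2-SVP in the gas phase of 20.0 kcal/mol above the complex of the two partners, with 1.74 Å for H7-C3 (bond order 0.11), 1.47 Å for H6-N8 (0.23), 1.13 Å for H7-C7 (0.83), 1.02 Å for O6-H6 (0.65).

Where does the transition state lie? The transition state lies at 48% of the stretch of the path in which the bonds change. The blind forecast that the transition state would be central holds: the four forming and breaking bonds have made 49% of their change in bond order at the transition state, on average: by that measure (under 40% early, over 60% late) it is central; where it lies on the way, in per cent of the stretch, is another measure.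

How high is the barrier? The calculation gives a 37.0 kcal/mol barrier at ωB97M-V/def2-TZVP//B3LYP-D3(BJ)/def2-SVP in the gas phase, in electronic energy, above the complex of the two partners. The path's own figure is a 30.1 kcal/mol barrier at B3LYP-D3(BJ)/def2-SVP in the gas phase, in electronic energy, above the complex of the two partners. The blind forecast of 31.0 kcal/mol for the barrier in electronic energy above the complex of the two partners at B3LYP-D3(BJ)/def2-SVP in the gas phase turned out 0.9 kcal/mol too high, which counts as a hit.

Do the bonds change together or one after the other? H7-C7 reaches half of its change at 55% of the stretch of the path in which the bonds change, and H7-C3 reaches half of its change at 56% of that stretch. At H6, O6-H6 reaches half of its change at 41% of that stretch, and H6-N8 reaches half of its change at 42% of that stretch. As to the pair at H7, the blind forecast that H7-C7 would change before H7-C3 along the path stays open: the calculation does not settle it.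

The next point again concerns H7 and H6: the point at 50% of the stretch of the path in which the bonds change has an electronic energy at B3LYP-D3(BJ)/def2-SVP in the gas phase of 30.0 kcal/mol above the complex of the two partners, with 1.51 Å for H7-C3 (bond order 0.36), 1.13 Å for H6-N8 (0.63), 1.29 Å for H7-C7 (0.56), 1.39 Å for O6-H6 (0.26). From the point at 50% of that stretch the energy has 32.7 kcal/mol yet to fall to the minimum at the product end of the path. The balance of the step is a -2.7 kcal/mol reaction energy at B3LYP-D3(BJ)/def2-SVP in the gas phase, in electronic energy, between the minima at the two ends of the path. The blind forecast that the path would run in one stage holds: the path runs in one stage.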